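The groups at the reacting atoms can be read from the drawing itself: `C[N+:2](=[CH2:6])[N-:1]C(=O)C(F)(F)F.Fc1cccc([C:4]#[CH:9])c1>>C[N:2]1[CH2:6][CH:9]=[C:4](c2cccc(F)c2)[N:1]1C(=O)C(F)(F)F`.

The step drawn here, read from left to right, is a 1,3-dipolar cycloaddition of an azomethine imine to an alkyne.

In the azomethine imine `[CH2:6]=[N+:2](C)[N-:1]C(=O)C(F)(F)F`, N2 holds the formal positive charge and bears a methyl group. Its double bond runs to C6, a methylene end with two hydrogens. N1, joined to N2 by a single bond, holds the formal negative charge and bears a trifluoroacetyl group, attached through the carbonyl carbon. In the alkyne `[CH:9]#[C:4]c1cccc(F)c1`, C4 and C9 are joined by a triple bond. C4 bears a phenyl ring with fluorine in the meta position to the alkyne, and C9, the terminal carbon, bears one hydrogen.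

Two bonds form between the molecules. C6-C9 joins the methylene end to the terminal alkyne carbon, and N1-C4 joins the nitrogen bearing the trifluoroacetyl group to the alkyne carbon bearing the aryl group. C6-N2 drops to a single bond, and C9-C4 drops to a double bond. The product `C[N:2]1[CH2:6][CH:9]=[C:4](c2cccc(F)c2)[N:1]1C(=O)C(F)(F)F` holds a new five-membered ring of two adjacent nitrogens and three carbons. Neither N1 nor N2 carries a formal charge in it. C6 is now bonded to N2 and C9, and C4 now bears N1 as well as the aryl group.

In the steps of this class two molecules meet at the saddle point; either barrier is a height above the separated molecules; energies, harmonic frequencies and geometries are from B3LYP-D3(BJ)/def2-SVP, gas phase. Vibrations keep half a quantum each even at absolute zero: the zero-point energy; its change on the way to the saddle point goes into the barrier. For this step the calculation gives 4.7 kcal/mol in electronic energy and 5.2 kcal/mol with zero-point energy: its correction is +0.5 kcal/mol. The class is counted over 392 steps: their median correction is +1.0 kcal/mol, and four in five of them fall between +0.7 kcal/mol and +1.4 kcal/mol; the step told here lies under that range. A margin of 0.4 kcal/mol around the electronic barrier plus 1.0 kcal/mol took in at least four in five of these steps: keep it for a further step. For this step the sum is 5.7 kcal/mol, the computed barrier 5.2 kcal/mol: a gap of 0.5 kcal/mol, outside the margin. This step's electronic barrier is better taken from ωB97M-V/def2-TZVP, which on the same geometries gives 12.3 kcal/mol.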